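Look at the groups around the reacting atoms, and begin with the carbon that carries the diazo group. In `C[C:1](=[CH2:8])[C:7](C(F)(F)F)=[N+:9]=[N-:2]` you find C7 bearing a trifluoromethyl group. Its neighbour C1 bears a methyl group, and C1 is also joined to a methylene end, C8. The reaction as drawn is `C[C:1](=[CH2:8])[C:7](C(F)(F)F)=[N+:9]=[N-:2]>>C[C:1]1=[C:7](C(F)(F)F)[N:9]=[N:2][CH2:8]1`.

As drawn, from left to right, this step is a 1,5-electrocyclisation of a vinyldiazo compound to a 3H-pyrazole.

What do you have in the open molecule? Follow the atoms that matter and you can name them in a row: C8, C1, C7, N9, N2. That makes five atoms. C8 is double-bonded to C1, C1 is single-bonded to C7, C7 is double-bonded to N9, and N9 is double-bonded to N2. The formal charges sit at the end of the row: a plus on N9, a minus on N2. Neither the methyl group nor the trifluoromethyl group stands on an end of the row; each sits on one of its inner carbons.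

Which atoms meet? The two ends do. C8-N2 forms, and this new bond closes a ring of five atoms. What happens to the double bond at the methylene end? C8-C1 drops to a single bond, C1-C7 rises to a double bond, and C7-N9 drops to a single bond. As drawn, N9-N2 is a double bond on both sides of the arrow.

The product, `C[C:1]1=[C:7](C(F)(F)F)[N:9]=[N:2][CH2:8]1`, has no formal charges. Its new ring holds a double bond between the carbons bearing the methyl and trifluoromethyl groups, and C8 is now a ring methylene bonded to N2.

Gas phase, electronic energies, barriers from the reactant at its lowest located minimum; the geometries come from B3LYP-D3(BJ)/def2-SVP.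

25.4 kcal/mol at B3LYP-D3(BJ)/def2-SVP, 25.7 kcal/mol at B3LYP-D3(BJ)/def2-TZVP: this step's barrier moves by +0.3 kcal/mol between the two.

Among the 61 steps of its class computed alike the median move is 0.0 kcal/mol; between -0.6 kcal/mol and +0.3 kcal/mol lie eight of ten: this step lies at the upper edge of that span.

A small median move, 0.0 kcal/mol: what counts on a next step of this class computed alike is the allowance, 0.6 kcal/mol around the barrier at B3LYP-D3(BJ)/def2-SVP with the median added: it held in eight of ten or more of these steps.

This step's own sum, 25.4 kcal/mol, misses its barrier at B3LYP-D3(BJ)/def2-TZVP by 0.3 kcal/mol: within the allowance; taken as it is, the barrier at B3LYP-D3(BJ)/def2-SVP misses that at B3LYP-D3(BJ)/def2-TZVP by 0.3 kcal/mol; this step is itself among the 61 steps counted.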